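Student: when someone quotes the barrier of this rearrangement, which number do they mean?

Let us begin with the molecule as drawn, `C[C:5](=[CH2:3])[O:1][CH2:6]/[CH:2]=[CH:7]/C1CCCC1`. O1 links two pieces. On one side stands C5, which bears a methyl group and a double bond to the methylene end C3. On the other side stands the methylene C6, then the double bond from C2 to C7, and C7 carries a cyclopentyl ring. To reach `C[C:5]([CH2:3][C@H:7](C1CCCC1)[CH:2]=[CH2:6])=[O:1]`, C3-C7 forms and O1-C6 breaks. C5-O1 rises to a double bond and so does C6-C2, whereas C3-C5 drops to a single bond and so does C2-C7. The reacting atoms form a ring of six atoms at the transition state, in the boat shape.

From these structures the forecaster reasoned that the boat stacks the two fragments over one another and should therefore cost extra energy. It reasoned that the methyl group on C5 would ease the climb slightly. The cyclopentyl group on C7 was expected to add some cost to the making of the new bond. For the reaction energy, the forecaster argued that the gain of a strong carbon-oxygen double bond in a ketone should outweigh the cost expected from turning an internal alkene into a terminal one.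

Now a convention is needed: what follows is electronic energy at ωB97M-V/def2-TZVP on geometries from B3LYP-D3(BJ)/def2-SVP in the gas phase wherever nothing else is named, with each barrier counted from the reactant at its lowest located minimum. For the saddle point the calculation finds a barrier of 35.6 kcal/mol in electronic energy above the reactant at its lowest located minimum at ωB97M-V/def2-TZVP//B3LYP-D3(BJ)/def2-SVP in the gas phase. On the height of the climb, the blind forecast of 33.0 kcal/mol for the barrier in electronic energy above the reactant at its lowest located minimum at ωB97M-V/def2-TZVP//B3LYP-D3(BJ)/def2-SVP in the gas phase lies 2.6 kcal/mol under the calculated value. Across the whole step comes a -17.9 kcal/mol reaction energy in electronic energy between the separate, relaxed molecules of the two sides at ωB97M-V/def2-TZVP//B3LYP-D3(BJ)/def2-SVP in the gas phase. The blind forecast of -19.0 kcal/mol for the reaction energy in electronic energy between the separate, relaxed molecules of the two sides at ωB97M-V/def2-TZVP//B3LYP-D3(BJ)/def2-SVP in the gas phase lies 1.1 kcal/mol under the calculated value and counts as a hit.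

That answers the question in one kind of energy only, and the same saddle point has other values. Zero-point energy is the vibrational energy that a molecule keeps even in its lowest vibrational state. With it included, going from electronic energy to electronic energy with zero-point energy at B3LYP-D3(BJ)/def2-SVP in the gas phase lowers the barrier, counted from the reactant at its lowest located minimum, by 1.4 kcal/mol. One kind further, going from electronic energy to enthalpy at B3LYP-D3(BJ)/def2-SVP in the gas phase lowers the barrier, counted from the reactant at its lowest located minimum, by 1.9 kcal/mol. The enthalpy version of the climb is a barrier of 33.7 kcal/mol in enthalpy above the reactant at its lowest located minimum at ωB97M-V/def2-TZVP//B3LYP-D3(BJ)/def2-SVP in the gas phase. Next comes the harmonic free energy, with a barrier of 36.0 kcal/mol in free energy (harmonic, 1 atm) above the reactant at its lowest located minimum at ωB97M-V/def2-TZVP//B3LYP-D3(BJ)/def2-SVP in the gas phase. Changing the standard state leaves us with a barrier of 36.0 kcal/mol in free energy (harmonic, 1 M) above the reactant at its lowest located minimum at ωB97M-V/def2-TZVP//B3LYP-D3(BJ)/def2-SVP in the gas phase. Treating the low modes after Grimme, we arrive at a barrier of 35.2 kcal/mol in free energy (low modes after Grimme, 1 atm) above the reactant at its lowest located minimum at ωB97M-V/def2-TZVP//B3LYP-D3(BJ)/def2-SVP in the gas phase.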